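What can be said about this barrier before anything is computed for this molecule? To begin, only what the drawings hold. The reactant `O[NH:9][C:3](=[CH2:8])[CH:7]=[CH2:5]` is an open chain. The nitrogen N9 carries a hydroxy group and a hydrogen and is bonded to C3. C3 bears the double bond to the methylene carbon C8 and a single bond to C7, and C7 is doubly bonded to the terminal methylene carbon C5. The product `O[N@H+:9]1[CH2:5][CH-:7][C:3]1=[CH2:8]` is a ring of four atoms: N9, C5, C7 and C3. One bond must therefore be made. N9-C5 forms, and C7-C5 drops to a single bond. In the product as drawn, N9 carries a positive formal charge and C7 a negative one, while C8 stays outside the ring.

What has to be known next is whether other reactions with the same bond changes have been treated, and what makes them one group.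

The class is defined by the bonds that form and change their bond order (N9-C5 forms, and C7-C5 and C3-C7 and C3-C8 change their bond order), by one reactant molecule and by the RGD1 data set, computed anew at B3LYP-D3(BJ)/def2-SVP; nothing else is shared by rule. The numbers of the class are counted over 33 of the reactions of this class from the RGD1 data set that we have computed anew, drawn by lot, each with a path of our own that joins its two ends.

Before a number from such a group is borrowed, a sceptic asks what kind of energy it is and where its zero lies. Throughout, energies are given in electronic energy at ωB97M-V/def2-TZVP//B3LYP-D3(BJ)/def2-SVP in the gas phase, unless something else is named, and a barrier is counted from the minimum at the reactant end of the path.

The second thing to ask is how good the borrowing is among the members themselves. How close does the median of the others come when one member is set aside? The test over the group yields a mean absolute error of 12.5 kcal/mol for the card's own estimate of the barrier in electronic energy (the median of the other members), each member left out in turn. How often does the left-out value land close by? By count, for 9% of the members the left-out estimate lies within two kcal/mol of the calculated barrier.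

With that warning in hand, where does the group sit? The anchor is a median barrier of the class of 62.9 kcal/mol in electronic energy above the minimum at the reactant end of the path. Toward the bottom of the spread stands a 10th-percentile barrier of the class of 50.2 kcal/mol. And the energy of the products in the group? The card holds a median reaction energy of the class of 52.7 kcal/mol in electronic energy.

What does this yield for the molecule at hand, taken as an unknown? Here the class card's estimate of 62.7 kcal/mol for the barrier in electronic energy above the minimum at the reactant end of the path at ωB97M-V/def2-TZVP//B3LYP-D3(BJ)/def2-SVP in the gas phase, made without this reaction, came out 2.8 kcal/mol too low.

Now the case itself can speak. The path computed for this ring closure has a barrier of 65.5 kcal/mol in electronic energy above the minimum at the reactant end of the path at ωB97M-V/def2-TZVP//B3LYP-D3(BJ)/def2-SVP in the gas phase. What is left once the ring is closed? The optimised end points show a reaction energy of 55.2 kcal/mol in electronic energy between the minima at the two ends of the path at ωB97M-V/def2-TZVP//B3LYP-D3(BJ)/def2-SVP in the gas phase. Where on the path does the saddle point lie? According to the calculation, the transition state is late.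

The last question concerns geometry: how close have N9 and C5 come at the top of the path? The group spans the range between a 10th-percentile N9-C5 length of 1.74 Å at the transition states of the class and a 90th-percentile N9-C5 length of 1.94 Å. For the new bond of this molecule, the class card's estimate of 1.85 Å for N9-C5 at the transition state, made without this reaction, came out 0.04 Å too long. The optimised saddle point itself has an N9-C5 distance of 1.81 Å at the transition state.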